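I read the two molecules as drawn. The diene is `CC(=O)O[C:1]([CH:5]=[CH2:4])=[CH2:8]`. C1 carries the acetoxy group through its oxygen. C1 is double-bonded to the methylene C8 and single-bonded to C5. C5 is double-bonded to the methylene C4. The two ends, C4 and C8, carry only hydrogens.

The partner is `O=C/[CH:6]=[CH:2]/Cl`. C6 bears the aldehyde group. C2 bears the chlorine. The two carbons share a double bond, and the two groups stand trans across it.

Now the product, `CC(=O)O[C:1]1=[CH:5][CH2:4][C@@H:6](C=O)[C@H:2](Cl)[CH2:8]1`. I go through the bonds one by one. C4-C6 forms. C8-C2 forms. C4-C5 drops to a single bond. C1-C8 drops to a single bond. C6-C2 drops to a single bond. C5-C1 rises to a double bond. The product is a cyclohexene. The acetoxy group stays on C1, now on the ring double bond. The aldehyde carbon C6 is joined to C4, and the chlorine carbon C2 is joined to C8.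

At the saddle point the reacting atoms form a ring of six atoms. The diene is s-cis there, and the approach is endo. The saddle point and the minima on both sides were optimised at B3LYP-D3(BJ)/def2-SVP in the gas phase. The other levels are single points on those same structures.

What is open? How high is the barrier at the level of the geometries? What does each of the other levels do to it? And what does the reaction energy come to at each?

I need a convention before any energy: unless something else is named, an energy here is an electronic energy at B3LYP-D3(BJ)/def2-SVP in the gas phase, and a barrier is counted from the separated molecules.

I take the shifts, level by level. I begin with the level that shares its functional's name with the level of the geometries: in electronic energy in the gas phase, the change from B3LYP-D3(BJ)/def2-SVP to B3LYP/6-31G(d)//B3LYP-D3(BJ)/def2-SVP raises the barrier, counted from the separated molecules, by 10.9 kcal/mol (this shift includes the effect of dropping the dispersion correction). Next level: in electronic energy in the gas phase, the change from B3LYP-D3(BJ)/def2-SVP to PBE0-D3(BJ)/def2-SVP//B3LYP-D3(BJ)/def2-SVP lowers the barrier, counted from the separated molecules, by 1.7 kcal/mol. Then the remaining one: in electronic energy in the gas phase, the change from B3LYP-D3(BJ)/def2-SVP to ωB97X-D/def2-SVP//B3LYP-D3(BJ)/def2-SVP raises the barrier, counted from the separated molecules, by 4.1 kcal/mol.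

Now the barriers themselves, in the same order. The starting value is an 8.3 kcal/mol barrier in electronic energy above the separated molecules at B3LYP-D3(BJ)/def2-SVP in the gas phase. The single point that comes next yields a 19.1 kcal/mol barrier in electronic energy above the separated molecules at B3LYP/6-31G(d)//B3LYP-D3(BJ)/def2-SVP in the gas phase. After it I note a 6.6 kcal/mol barrier in electronic energy above the separated molecules at PBE0-D3(BJ)/def2-SVP//B3LYP-D3(BJ)/def2-SVP in the gas phase. The list closes with a 12.4 kcal/mol barrier in electronic energy above the separated molecules at ωB97X-D/def2-SVP//B3LYP-D3(BJ)/def2-SVP in the gas phase.

The reaction energies get their own pass. The calculation finds a -46.3 kcal/mol reaction energy in electronic energy between the separate, relaxed molecules of the two sides at B3LYP-D3(BJ)/def2-SVP in the gas phase. The next entry is a -38.4 kcal/mol reaction energy in electronic energy between the separate, relaxed molecules of the two sides at B3LYP/6-31G(d)//B3LYP-D3(BJ)/def2-SVP in the gas phase. Then comes a -56.3 kcal/mol reaction energy in electronic energy between the separate, relaxed molecules of the two sides at PBE0-D3(BJ)/def2-SVP//B3LYP-D3(BJ)/def2-SVP in the gas phase. The computed value that ends the row is a -54.2 kcal/mol reaction energy in electronic energy between the separate, relaxed molecules of the two sides at ωB97X-D/def2-SVP//B3LYP-D3(BJ)/def2-SVP in the gas phase. Outside that comparison, ωB97M-V/def2-TZVP, which benchmarks usually find more accurate, gives this step a barrier of 15.7 kcal/mol and a reaction energy of -48.4 kcal/mol on the same geometries.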